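Both reactions use the same partner, `CC#CC#N`. Both also use the same four-carbon diene chain, and the bonds drawn as changing are the same. I write out one case in full: `c1csc(/[CH:9]=[CH:6]/[CH:2]=[CH2:7])c1.C[C:1]#[C:3]C#N>>C[C:1]1=[C:3](C#N)[CH2:7][CH:2]=[CH:6][C@@H:9]1c1cccs1`. Two bonds form, C7-C3 and C9-C1. C7-C2 drops to a single bond. C6-C9 drops to a single bond. C2-C6 rises to a double bond. C1-C3 drops from a triple to a double bond. A ring of six atoms closes, and it keeps the cyano group on C3 and the methyl group on C1.

Now the one difference. The diene of the 2-thienyl member is `[CH2:7]=[CH:2]/[CH:6]=[CH:9]/c1cccs1`. The diene of the methyl member is `[CH2:7]=[CH:2]/[CH:6]=[CH:9]/C`. The varied group stands on C9. C9 gains a bond, C9-C1. The change therefore sits directly on a reacting atom, and C7 lies at the opposite end of the diene.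

I have three questions. What happens to the barrier? What happens to C9-C1 at the transition state? What happens to C7-C3, at the other end?

I fix the energy convention here: unless the sentence names something else, read every energy as electronic energy at ωB97M-V/def2-TZVP on geometries from B3LYP-D3(BJ)/def2-SVP in the gas phase and every barrier as measured from the separated molecules. In the calculation, from the methyl member to the 2-thienyl member the barrier in electronic energy above the separated molecules at ωB97M-V/def2-TZVP//B3LYP-D3(BJ)/def2-SVP in the gas phase goes down by 2.0 kcal/mol, from 23.6 kcal/mol to 21.6 kcal/mol.

Now I look at the two transition states. In each, the reacting atoms form a ring of six atoms. I also fix the electronic terms: the charges are IAO charges and the bond orders are of Wiberg's kind, in the IAO basis, at B3LYP-D3(BJ)/def2-SVP.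

I begin at the atom that carries the group. C9-C1 at the transition state of the 2-thienyl member, 2.39 Å, is longer than that bond at the transition state of the methyl member, 2.32 Å. Next I go to the opposite end of the diene. C7-C3 at the transition state of the methyl member, 2.31 Å, is longer than that bond at the transition state of the 2-thienyl member, 2.21 Å.

Now I compare the two new bonds inside each member. For the methyl group, C7-C3 at the transition state of the methyl member, 2.31 Å, and C9-C1, 2.32 Å, are about the same. In terms of progress, at the transition state of the methyl member, C9-C1 and C7-C3 are about equally far along. For the 2-thienyl group, C9-C1 at the transition state of the 2-thienyl member, 2.39 Å, is longer than C7-C3, 2.21 Å.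

Where on the path do these structures stand? The transition state is early in both members.

Next I check the charges. The two members are about the same in the charge on C7, the charge on C3 and the charge on C1, all at the transition state. That leaves the substituted atom. The two saddle points show C9 with a charge of -0.10 e at the transition state of the methyl member and C9 with a charge of -0.12 e at the transition state of the 2-thienyl member.

Where does the step end? The reaction energy in electronic energy between the separate, relaxed molecules of the two sides at ωB97M-V/def2-TZVP//B3LYP-D3(BJ)/def2-SVP in the gas phase for the 2-thienyl member, -60.1 kcal/mol, is higher than that for the methyl member, -62.0 kcal/mol.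

Does the barrier go with the C9-C1 distance at the transition state?

In this pair the lower barrier in electronic energy above the separated molecules at ωB97M-V/def2-TZVP//B3LYP-D3(BJ)/def2-SVP in the gas phase goes with the longer C9-C1 distance at the transition state.

I have one energy comparison left to place. In the calculation, the barrier in electronic energy above the separated molecules at B3LYP-D3(BJ)/def2-SVP in the gas phase for the 2-thienyl member, 16.6 kcal/mol, is lower than that for the methyl member, 18.7 kcal/mol.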